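Let us start with what we can draw on the board: a five-membered ring holding one sulfur with two oxygens on it, and one carbon-carbon double bond across from that sulfur. We have two versions of it. In `COc1ccccc1[C:3]1=[C:7](C(F)(F)F)[CH2:4][S:2](=O)(=O)[CH2:5]1` C3 carries a 2-methoxyphenyl group, and in `COC(=O)[C:3]1=[C:7](C(F)(F)F)[CH2:4][S:2](=O)(=O)[CH2:5]1` C3 carries a methoxycarbonyl group. Both have a trifluoromethyl group on C7. C4 and C5 are methylene carbons, each bonded to S2, with C4 attached to C7 and C5 attached to C3.

The step we want is `COc1ccccc1[C:3]1=[C:7](C(F)(F)F)[CH2:4][S:2](=O)(=O)[CH2:5]1>>COc1ccccc1[C:3]([C:7](C(F)(F)F)=[CH2:4])=[CH2:5].O=[S:2]=O`, and its ester twin runs the same way. C4-S2 and C5-S2 break and sulfur dioxide leaves. C7-C3 drops to a single bond, while C4-C7 and C3-C5 rise to double bonds. The group we have changed sits directly on C3, an atom whose bonds to C5 and C7 both change.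

What might one foresee from these drawings alone? The forecaster reasoned that the breaking carbon-sulfur bonds would leave electron density on C4 and C5 and, through the pi system, on C3 and C7. A group on C3 able to take up that density should help the step. The forecaster thought the compact ester group could lie in the plane of the forming diene and conjugate with it. The forecaster expected the ortho methoxy group to push the aryl ring out of that plane, and it reasoned that a twisted ring would help the transition state less. The forecaster expected the methoxycarbonyl member to have the lower barrier, and it guessed a figure for the gap.

What follows is electronic energy at ωB97M-V/def2-TZVP on geometries from B3LYP-D3(BJ)/def2-SVP in the gas phase wherever nothing else is named, with each barrier counted from the reactant at its lowest located minimum. On the order of the two members, the blind forecast that the methoxycarbonyl member would have the lower barrier holds: the barrier in electronic energy above the reactant at its lowest located minimum at ωB97M-V/def2-TZVP//B3LYP-D3(BJ)/def2-SVP in the gas phase for the 2-methoxyphenyl member, 35.6 kcal/mol, is higher than that for the methoxycarbonyl member, 33.2 kcal/mol. As to the size of the gap, the blind forecast of 1.5 kcal/mol for the gap by which the methoxycarbonyl member would lie below the other, both barriers taken in electronic energy above the reactant at its lowest located minimum at ωB97M-V/def2-TZVP//B3LYP-D3(BJ)/def2-SVP in the gas phase, came out 0.9 kcal/mol too small, which counts as a hit. Going from the methoxycarbonyl member to the 2-methoxyphenyl member, the barrier in electronic energy above the reactant at its lowest located minimum at ωB97M-V/def2-TZVP//B3LYP-D3(BJ)/def2-SVP in the gas phase of the 2-methoxyphenyl member lies 2.4 kcal/mol above that of the methoxycarbonyl member.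

Now we sketch each transition state. By bond order is meant the Wiberg bond order in the IAO basis, by charge the IAO charge, at B3LYP-D3(BJ)/def2-SVP. The changed group stands on C3, and C3 is bonded to C5. How far from S2 do C5 and C4 stand in each member? C4-S2 at the transition state of the 2-methoxyphenyl member, 2.41 Å, is longer than C5-S2, 2.26 Å. Turning to the methoxycarbonyl member, C5-S2 at the transition state of the methoxycarbonyl member, 2.27 Å, is shorter than C4-S2, 2.40 Å. Setting the two sketches side by side, the two members are about the same in the C4-S2 distance, the C5-S2 distance, the charge on C4, the charge on C5 and the charge on S2, all at the transition state. As for the position along the path, the transition state is central in both members.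

Where does the step end? We draw the diene `C=C(C(=C)C(F)(F)F)c1ccccc1OC` or `C=C(C(=C)C(F)(F)F)C(=O)OC` well apart from sulfur dioxide, and in the calculation the reaction energy in electronic energy between the separate, relaxed molecules of the two sides at ωB97M-V/def2-TZVP//B3LYP-D3(BJ)/def2-SVP in the gas phase for the 2-methoxyphenyl member, 18.0 kcal/mol, is higher than that for the methoxycarbonyl member, 14.4 kcal/mol. We end the board with a second pair of barriers: the barrier in electronic energy above the reactant at its lowest located minimum at B3LYP-D3(BJ)/def2-SVP in the gas phase for the 2-methoxyphenyl member, 20.9 kcal/mol, is higher than that for the methoxycarbonyl member, 19.7 kcal/mol.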